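In `O=C[C:7]([CH:9]=[CH2:8])=[CH2:3].Fc1cccc(C[CH:6]=[O:4])c1>>O=C[C:7]1=[CH:9][CH2:8][C@H:6](Cc2cccc(F)c2)[O:4][CH2:3]1`, the diene carries a formyl group on its inner carbon C7, which is bonded to the terminal methylene C3 and to C9, and C9 is in turn bonded to the terminal methylene C8. The partner is an aldehyde: its carbonyl carbon C6, double-bonded to O4, bears a benzyl group with a fluorine at the meta position of the ring. As drawn, from left to right, this step is a hetero-Diels-Alder reaction of a diene with a heterodienophile. Two new bonds form, C8-C6 and C3-O4, and the reacting atoms make a ring of six atoms in an exo transition state. Around that ring, C6-O4 drops to a single bond, as do C7-C3 and C8-C9, while C9-C7 rises to a double bond. That double bond stands on the carbon that carries the formyl group, and C6 becomes a stereocentre.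

The forecaster judged this pairing unfavourable. The formyl group on C7 should draw electron density out of the diene. The aldehyde partner was thought to be electron-poor too, with a strong carbon-oxygen pi bond that would be reluctant to react. The forecaster reasoned that neither side carried a strong donor to close the frontier orbital gap. The forecaster concluded that these features would push the barrier up. The forecaster reasoned that three pi bonds would give way to two sigma bonds and one new carbon-carbon pi bond. A carbonyl pi bond should cost more to break than an alkene pi bond, so the energy released should be smaller than in an all-carbon case. The forecaster argued that the conjugated aldehyde and the strong new carbon-oxygen sigma bond would keep the step clearly downhill.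

The setting, unless another is named: electronic energy, ωB97M-V/def2-TZVP//B3LYP-D3(BJ)/def2-SVP, the gas phase, with a barrier measured from the separated molecules. In the calculation, the step faces a barrier of 20.9 kcal/mol at ωB97M-V/def2-TZVP//B3LYP-D3(BJ)/def2-SVP in the gas phase, in electronic energy, above the separated molecules. On the height of this barrier, the blind forecast of 27.0 kcal/mol for the barrier in electronic energy above the separated molecules at ωB97M-V/def2-TZVP//B3LYP-D3(BJ)/def2-SVP in the gas phase came out 6.1 kcal/mol too high.

Other levels can be laid over the same structures. One set of structures, the saddle point and the minima on both sides as optimised at B3LYP-D3(BJ)/def2-SVP, gives a barrier in electronic energy above the separated molecules in the gas phase of 14.8 kcal/mol at B3LYP-D3(BJ)/def2-SVP, 18.9 kcal/mol at B3LYP-D3(BJ)/def2-TZVP, 12.8 kcal/mol at PBE0-D3(BJ)/def2-SVP, 22.1 kcal/mol at ωB97X-D/def2-TZVP and 20.9 kcal/mol at ωB97M-V/def2-TZVP. For the basis alone, set against B3LYP-D3(BJ)/def2-SVP, B3LYP-D3(BJ)/def2-TZVP//B3LYP-D3(BJ)/def2-SVP raises the barrier, counted from the separated molecules, by 4.1 kcal/mol; both barriers are in electronic energy in the gas phase. With the functional changed and the basis kept, set against B3LYP-D3(BJ)/def2-SVP, PBE0-D3(BJ)/def2-SVP//B3LYP-D3(BJ)/def2-SVP lowers the barrier, counted from the separated molecules, by 2.0 kcal/mol; both barriers are in electronic energy in the gas phase. With both changed, set against B3LYP-D3(BJ)/def2-SVP, ωB97X-D/def2-TZVP//B3LYP-D3(BJ)/def2-SVP raises the barrier, counted from the separated molecules, by 7.3 kcal/mol; both barriers are in electronic energy in the gas phase.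

The step ends with a -24.1 kcal/mol reaction energy at ωB97M-V/def2-TZVP//B3LYP-D3(BJ)/def2-SVP in the gas phase, in electronic energy, between the minima at the two ends of the path. The calculation finds a -22.3 kcal/mol reaction energy at B3LYP-D3(BJ)/def2-SVP in the gas phase, in electronic energy, between the minima at the two ends of the path. The same reaction has a -32.4 kcal/mol reaction energy at ωB97M-V/def2-TZVP//B3LYP-D3(BJ)/def2-SVP in the gas phase, in electronic energy, between the separate, relaxed molecules of the two sides. The blind forecast of -18.0 kcal/mol for the reaction energy in electronic energy between the separate, relaxed molecules of the two sides at ωB97M-V/def2-TZVP//B3LYP-D3(BJ)/def2-SVP in the gas phase came out 14.4 kcal/mol too high.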